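In `C[c:7]1c(=O)o[cH:1][cH:2][cH:3]1.CS[C:5]#[CH:8]>>CS[C:5]1=[CH:8][C@@:7]2(C)C(=O)O[C@@H:1]1[CH:2]=[CH:3]2`, C7 of the ring carries a methyl group and is bonded to the ring carbonyl carbon, C1 is bonded to the ring oxygen, and of the two alkyne carbons C5 carries the methylthio group while C8 carries a hydrogen. Two new bonds form, C7-C8 and C1-C5, and they close a bicyclic lactone.

The step drawn here, read from left to right, is a Diels-Alder reaction of a 2-pyrone with an alkyne.

From the structures one would expect the ring to be a reluctant diene, since giving up its delocalization should cost energy at the transition state. The methylthio group should make the alkyne electron-rich, but the forecaster mistook C5 for its nucleophilic end, which is the far carbon, C8. The forecaster reasoned that the ring was electron-poor with C1 as its most electrophilic terminus, and, from that mistaken view of C5, that the pairing of C1-C5 and C7-C8 should lower the barrier somewhat. The methyl group on C7 would work against this at one forming bond. The forecaster reasoned that trading a triple bond and two diene pi bonds for two sigma bonds and a new double bond would release much energy. It expected the lost stabilization of the ring and the cost of the bridged lactone to take back part of that gain.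

Barriers are counted from the separated molecules; unless something else is named they are given in electronic energy, in the gas phase, at ωB97M-V/def2-TZVP//B3LYP-D3(BJ)/def2-SVP. The calculation arrives at a barrier of 20.4 kcal/mol in electronic energy above the separated molecules at ωB97M-V/def2-TZVP//B3LYP-D3(BJ)/def2-SVP in the gas phase. The blind forecast of 28.0 kcal/mol for the barrier in electronic energy above the separated molecules at ωB97M-V/def2-TZVP//B3LYP-D3(BJ)/def2-SVP in the gas phase was 7.6 kcal/mol too high.

The two partners also form a complex, and the same saddle point then stands at a barrier of 25.6 kcal/mol in electronic energy above the complex of the two partners at ωB97M-V/def2-TZVP//B3LYP-D3(BJ)/def2-SVP in the gas phase. How far apart do the two zeros lie? Counted from the complex of the two partners the barrier in electronic energy at B3LYP-D3(BJ)/def2-SVP in the gas phase is 6.7 kcal/mol higher than counted from the separated molecules. The depth of the complex is no sharp number here: in a double-zeta basis close partners borrow each other's basis functions, and that lowers both the complex and the transition state by a few kcal/mol against the separated molecules.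

The next question is what the same geometries give at other levels. Side by side, the barrier in electronic energy above the separated molecules in the gas phase, always with the saddle point and the minima on both sides as optimised at B3LYP-D3(BJ)/def2-SVP, comes to 16.3 kcal/mol at B3LYP-D3(BJ)/def2-SVP, 15.9 kcal/mol at B3LYP-D3(BJ)/6-31G(d), 13.7 kcal/mol at PBE0-D3(BJ)/def2-SVP and 20.4 kcal/mol at ωB97M-V/def2-TZVP. Set against the level of the geometries, going from B3LYP-D3(BJ)/def2-SVP to PBE0-D3(BJ)/def2-SVP//B3LYP-D3(BJ)/def2-SVP, in electronic energy in the gas phase, lowers the barrier, counted from the separated molecules, by 2.6 kcal/mol. The basis set comes next: going from B3LYP-D3(BJ)/def2-SVP to B3LYP-D3(BJ)/6-31G(d)//B3LYP-D3(BJ)/def2-SVP, in electronic energy in the gas phase, moves the barrier, counted from the separated molecules, by 0.4 kcal/mol, which counts as about the same.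

The four continuum models come last. For acetonitrile, going from the gas phase to a conductor-like polarizable continuum model of acetonitrile at B3LYP-D3(BJ)/def2-SVP, in electronic energy, raises the barrier, counted from the separated molecules, by 1.2 kcal/mol, and going from the gas phase to the SMD (solvation model based on density) continuum model of acetonitrile at B3LYP-D3(BJ)/def2-SVP, in electronic energy, moves the barrier, counted from the separated molecules, by 0.3 kcal/mol, which counts as about the same. For toluene, going from the gas phase to a conductor-like polarizable continuum model of toluene at B3LYP-D3(BJ)/def2-SVP, in electronic energy, moves the barrier, counted from the separated molecules, by 0.6 kcal/mol, which counts as about the same, and going from the gas phase to the SMD (solvation model based on density) continuum model of toluene at B3LYP-D3(BJ)/def2-SVP, in electronic energy, moves the barrier, counted from the separated molecules, by 0.1 kcal/mol, which counts as about the same.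

The step leads to the bicyclic lactone `CSC1=C[C@]2(C)C=C[C@H]1OC2=O`. The path ends with a reaction energy of -35.1 kcal/mol in electronic energy between the minima at the two ends of the path at ωB97M-V/def2-TZVP//B3LYP-D3(BJ)/def2-SVP in the gas phase. Beside it stands a reaction energy of -31.4 kcal/mol in electronic energy between the minima at the two ends of the path at B3LYP-D3(BJ)/def2-SVP in the gas phase. The calculation also has a reaction energy of -40.3 kcal/mol in electronic energy between the separate, relaxed molecules of the two sides at ωB97M-V/def2-TZVP//B3LYP-D3(BJ)/def2-SVP in the gas phase. The blind forecast of -27.0 kcal/mol for the reaction energy in electronic energy between the separate, relaxed molecules of the two sides at ωB97M-V/def2-TZVP//B3LYP-D3(BJ)/def2-SVP in the gas phase was 13.3 kcal/mol too high.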